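Student: In `[H]/N=[NH+:5]/[N-:8][CH2:7][C:6](N)=O>>[H]/N=[N:5]/[N:8]=[CH2:7].N[CH:6]=O`, which bonds have to change, and how high is the hill between the two sides?

Tutor: Look at the drawing of the reactant, `[H]/N=[NH+:5]/[N-:8][CH2:7][C:6](N)=O`, and ask what sits on each reacting atom. N5 is the middle nitrogen of a chain of three; it bears a formal positive charge and the hydrogen H5. Its neighbour N8 bears the formal negative charge and is bonded to the methylene carbon C7. C7 in turn holds C6, the carbonyl carbon of a primary amide group, with an oxygen and an amino group on it. The products are `[H]/N=[N:5]/[N:8]=[CH2:7]` and `N[CH:6]=O`, both drawn without formal charges.

Set the two drawings side by side. H5-N5 breaks. C6-H5 forms. C6-C7 breaks. C7-N8 rises to a double bond. The atoms N5, H5, C6, C7 and N8 form a ring of five atoms at the transition state.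

What would one expect from the structures alone? A forecaster who saw no numbers reasoned that the lone pair on the anionic nitrogen would feed into C7 as the carbon-carbon bond stretched. It reasoned that this help should make the cleavage cheap, so it expected the carbon-carbon bond to be the further changed of the two breaking bonds. The forecaster thought the cationic nitrogen should give up its hydrogen easily. It also expected the five-atom ring to force a bent arrangement for the hydrogen transfer, which should add to the cost. The forecaster pictured a long carbon-carbon distance at the saddle point, and it expected the nitrogen-hydrogen bond to be stretched to a smaller degree. The barrier was expected to combine an easy cleavage with an awkward transfer.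

Now the geometry. The calculation gives 1.39 Å for C6-H5 and 1.33 Å for H5-N5 and 2.07 Å for C6-C7 at the transition state. On the nitrogen-hydrogen distance, the forecast of 1.28 Å for H5-N5 came out 0.05 Å too short, which counts as a hit. On the carbon-carbon distance, the forecast of 2.15 Å for C6-C7 came out 0.08 Å too long, which counts as a hit.

How far has each bond come? A word on the scales: the charges are IAO charges and the bond orders are of Wiberg's kind, in the IAO basis, at B3LYP-D3(BJ)/def2-SVP on the data set's geometries. For the hydrogen, the calculation gives that H5-N5 stands at 49% of its change in bond order at the transition state, and C6-H5 stands at 48% of its change in bond order. At the transition state, H5-N5 and C6-H5 are about equally far along. For the carbon-carbon bond, C6-C7 stands at 54% of its change in bond order at the transition state. The calculation also finds that the bond order of H5-N5 at the transition state, 0.43, and that of C6-C7, 0.42, are about the same. On the comparison of the two breaking bonds: the blind forecast that C6-C7 would be further along than H5-N5 at the transition state stays open: the calculation does not settle it. The fourth bond appears as C7-N8 with a bond order of 1.35 at the transition state. On where the saddle point lies between the two sides, the saddle point is central, and the calculation gives a synchronicity of 0.96 at the transition state.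

Only now the energies, with their convention: the level is B3LYP-D3/TZVP in the gas phase and the energies are given in electronic energy, unless something else is named; a barrier is counted from the reactant as the data set optimised it on its own. The energies are the RGD1 data set's own, at B3LYP-D3/TZVP; the set assigned the saddle point to this reaction with a trained classifier and reports no path followed from it at a DFT level; bond orders and charges are ours, at B3LYP-D3(BJ)/def2-SVP on the data set's geometries. The calculation gives a 54.0 kcal/mol barrier in electronic energy at B3LYP-D3/TZVP in the gas phase (above the reactant as the data set optimised it on its own). On that height, the blind forecast of 27.0 kcal/mol for the barrier in electronic energy at B3LYP-D3/TZVP in the gas phase (above the reactant as the data set optimised it on its own) came out 27.0 kcal/mol too low. For the two sides against each other, the calculation gives a reaction energy of 12.7 kcal/mol in electronic energy at B3LYP-D3/TZVP in the gas phase (between the molecules of the two sides, each as the data set optimised it on its own). For the back reaction, the calculation gives a 41.2 kcal/mol reverse barrier in electronic energy at B3LYP-D3/TZVP in the gas phase (above the separate products, each as the data set optimised it on its own).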